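`N#CC[N:4]=[N+:5]=[N-:7].COC(=O)C[C:8]#[CH:2]>>COC(=O)C[c:8]1[n:4](CC#N)[n:5][n:7][cH:2]1`

`Fc1ccc([N:4]=[N+:5]=[N-:7])cc1.COC(=O)C[C:8]#[CH:2]>>COC(=O)C[c:8]1[n:4](-c2ccc(F)cc2)[n:5][n:7][cH:2]1`

One class holds both reactions shown: taken from left to right as drawn, either one is a 1,3-dipolar cycloaddition of an azide to an alkyne.

What stays the same in the cyanomethyl member and the 4-fluorophenyl member is the alkyne on the left-hand side, `COC(=O)C[C:8]#[CH:2]`, in which C8 carries the methylene group of the methyl ester chain and C2 carries hydrogen. Beside it stands an azide with the nitrogen chain N4, N5, N7: `N#CC[N:4]=[N+:5]=[N-:7]` in the cyanomethyl member and `Fc1ccc([N:4]=[N+:5]=[N-:7])cc1` in the 4-fluorophenyl member. Each right-hand side is one molecule: `COC(=O)C[c:8]1[n:4](CC#N)[n:5][n:7][cH:2]1` for the cyanomethyl member and `COC(=O)C[c:8]1[n:4](-c2ccc(F)cc2)[n:5][n:7][cH:2]1` for the 4-fluorophenyl member. Its new feature is a ring of five atoms, three of them nitrogen and two of them carbon. Two bonds stand on the right-hand side that the left-hand side lacks, in both reactions: N4-C8 and N7-C2. These close the ring. No bond between two atoms is gone. C8-C2 is drawn as a triple bond on the left and as a ring bond on the right, and N4-N5 and N5-N7 are each drawn as a double bond on the left and as a ring bond on the right. The one group that is changed sits directly on N4, an atom whose bonds change, on both sides of the reaction. In the cyanomethyl member, N4 bears a methylene carbon that carries the cyano group. In the 4-fluorophenyl member, N4 bears a carbon of a benzene ring, and the fluorine stands on the ring carbon opposite that one. On the right-hand side, this group stands on the ring nitrogen bonded to C8.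

The structures of reactants and products were optimised once, at B3LYP-D3(BJ)/def2-SVP, and both levels use them; either member's reaction energy is a difference between the separate, relaxed molecules of the two sides: right-hand side less left-hand side; what is compared throughout is the electronic reaction energy in the gas phase; lower means further towards the negative; at 1.0 kcal/mol or less apart, two reaction energies are too close to call.

At B3LYP/def2-SVP the cyanomethyl member shows a reaction energy of -72.2 kcal/mol, the 4-fluorophenyl member one of -66.0 kcal/mol; the difference comes to 6.2 kcal/mol, and the lower value belongs to the cyanomethyl member.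

For the reaction energy at B3LYP-D3(BJ)/def2-SVP the calculation returns -79.7 kcal/mol for the cyanomethyl member and -73.8 kcal/mol for the 4-fluorophenyl member; the difference comes to 5.9 kcal/mol, and the lower value belongs to the cyanomethyl member.

The difference, the 4-fluorophenyl member's reaction energy less the cyanomethyl member's, is what a formal exchange would cost or give: the 4-fluorophenyl member's reaction forwards together with the cyanomethyl member's backwards.

Putting B3LYP-D3(BJ)/def2-SVP in place of B3LYP/def2-SVP shifts the cyanomethyl member's reaction energy by -7.5 kcal/mol and the 4-fluorophenyl member's by -7.8 kcal/mol; that takes the difference from +6.2 kcal/mol to +5.9 kcal/mol: a change of 0.3 kcal/mol.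

From 504 reactions of this class 697 pairs were formed and counted: a reaction energy shifts by 6.4 kcal/mol in the median, a difference by 0.5 kcal/mol (sizes only); eight in ten differences change by 1.0 kcal/mol at most; 446 pairs can be ranked at B3LYP/def2-SVP, and at B3LYP-D3(BJ)/def2-SVP the ranking is unchanged in 388, reversed in 4 and lost, as too close, in 54; this pair was itself counted for the class.

Given a further pair from this class, take the difference as it stands at B3LYP/def2-SVP and use that value at B3LYP-D3(BJ)/def2-SVP: eight pairs out of ten stay within 1.0 kcal/mol; the lower member stays the lower in 388 of 446 pairs that can be ranked; a difference changes by 0.5 kcal/mol in the median, a reaction energy on its own shifts by 6.4 kcal/mol: at least twice as much; what is measured is the change of level, not the error of either level.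

The rule, applied to this pair, misses by 0.3 kcal/mol, within the 1.0 kcal/mol allowed; at B3LYP/def2-SVP as at B3LYP-D3(BJ)/def2-SVP, the lower reaction energy belongs to the cyanomethyl member.

How often such an estimate holds was counted on some computed cases of the class; for further cases it may hold less often.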